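`C[CH2:1][OH:6].C[C:8](CC(F)(F)F)=[O:9]>>C[CH:1]=[O:6].C[C@H:8](CC(F)(F)F)[OH:9]`

`C[CH2:1][OH:6].COC(=O)OC[C:8](C)=[O:9]>>C[CH:1]=[O:6].COC(=O)OC[C@H:8](C)[OH:9]`

The two reactions shown share their class: either one, taken from left to right as drawn, is an uncatalysed transfer of two hydrogens from an alcohol to a carbonyl group. Both members have ethanol on the left-hand side, with H1 on C1 and H6 on O6, and acetaldehyde on the right-hand side. Beside the ethanol stands a methyl ketone with the carbonyl carbon C8 and the carbonyl oxygen O9. Beside the acetaldehyde stands the secondary alcohol with the carbon skeleton of that ketone, in which C8 carries the former H1 and O9 carries the former H6. The bonds H1-C8 and H6-O9 are new on the right-hand side, while H1-C1 and O6-H6 are gone. C1-O6 rises to a double bond, and C8-O9 drops to a single bond. The two members differ in one group. In the trifluoromethyl member, C8 bears a methylene carbon that carries the trifluoromethyl group. In the methoxycarbonyloxy member, C8 bears a methylene carbon that carries the methoxycarbonyloxy group through its singly bonded oxygen. In each member, on both sides, the group stands neither on C8 nor next to it: one methylene carbon lies between the two. The group belongs to the molecule that holds C8 and O9, apart from the molecule that holds C1 and O6.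

Gas phase and electronic energy are common to the four reaction energies; two reaction energies within 1.0 kcal/mol of each other are too close to call; otherwise the more negative one is named as the lower; the same structures, those optimised at B3LYP-D3(BJ)/def2-SVP, are used at both levels; right-hand side less left-hand side, taken between the separate, relaxed molecules of the two sides: that is either member's reaction energy. For the reaction energy at M06-2X/def2-TZVP the calculation returns 0.9 kcal/mol for the trifluoromethyl member and -0.1 kcal/mol for the methoxycarbonyloxy member; neither is named as the lower, since 1.0 kcal/mol is too close to call. At ωB97M-V/def2-TZVP the trifluoromethyl member shows a reaction energy of 1.0 kcal/mol, the methoxycarbonyloxy member one of -0.1 kcal/mol; the difference comes to 1.1 kcal/mol, and the lower value belongs to the methoxycarbonyloxy member. The difference, the methoxycarbonyloxy member's reaction energy less the trifluoromethyl member's, is itself a reaction energy: that of a formal exchange, the methoxycarbonyloxy member's reaction run forwards and the trifluoromethyl member's run backwards. The step from M06-2X/def2-TZVP to ωB97M-V/def2-TZVP changes the reaction energy of the trifluoromethyl member by +0.1 kcal/mol and that of the methoxycarbonyloxy member by 0.0 kcal/mol; that takes the difference from -1.0 kcal/mol to -1.1 kcal/mol: a change of 0.1 kcal/mol. From 225 reactions of this class 249 pairs were formed and counted: a pair's difference changes by a median of 0.2 kcal/mol, against 0.2 kcal/mol for a reaction energy alone, both as sizes; in eight pairs out of ten the change is 0.4 kcal/mol or less; of 154 pairs with a lower member at M06-2X/def2-TZVP, that member is still the lower at ωB97M-V/def2-TZVP in 150, the other one in none, and the call is too close in 4; this pair is one of the pairs counted for the class. Given a further pair from this class, no correction is applied: the difference at M06-2X/def2-TZVP is taken over at ωB97M-V/def2-TZVP, and eight times out of ten that misses by 0.4 kcal/mol or less; of the 154 ranked pairs the ranking survives in 150; in this class one reaction energy alone shifts no more than a difference changes: 0.2 kcal/mol against 0.2 kcal/mol in the median; the 0.4 kcal/mol reflects how the differences scatter, not how accurate either level is. Held against that rule, this pair's difference changes by 0.1 kcal/mol, within the rule's 0.4 kcal/mol; at M06-2X/def2-TZVP no lower member can be named, while at ωB97M-V/def2-TZVP the methoxycarbonyloxy member lies lower.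

How often such an estimate holds was counted on some computed cases of the class; for further cases it may hold less often.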